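The forecaster pictured one bicyclic molecule coming apart into two in the step `CCC[C:3]1=[C:2](C#N)[C@@H:8]2O[C@H:4]1[CH:1]=[CH:5]2>>CCC[c:3]1[c:2](C#N)[cH:8]o[cH:4]1.[CH:5]#[CH:1]`.

As drawn, from left to right, this step is a retro-Diels-Alder loss of an alkyne from a 7-oxanorbornadiene to a furan.

The drawn reactant `CCC[C:3]1=[C:2](C#N)[C@@H:8]2O[C@H:4]1[CH:1]=[CH:5]2` has two bridgehead carbons, C8 and C4, each carrying one hydrogen. They are linked in three ways: through the ring oxygen, through C2 and C3, and through C5 and C1. The propyl group sits on C3, the cyano group sits on C2, and C2-C3 is drawn double. Two bonds break, C8-C5 and C4-C1, and these are the single bonds that tie the two-carbon bridge to the bridgeheads. The oxygen stays in place, and C8, C2, C3 and C4 remain with it in the furan `CCCc1cocc1C#N`. C1 and C5 leave as `C#C`, and the bond between them is drawn double on the left and triple on the right.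

The forecaster reasoned that neither the propyl group nor the cyano group stood on a breaking bond, and it thought their effect on the barrier would be small. It reasoned that both bonds would have to stretch a long way before the new pi systems repaid the cost. The forecaster guessed its figure for the barrier from that reasoning. The forecaster assumed that the near symmetry of the two breaking bonds would stretch them alike, and it expected one common length for both. The forecaster expected stretched bonds with the furan ring and the triple bond only partly developed, and it concluded that the transition state would be central.

The geometry comes in with the two bonds as they stand in the reactant, where the calculation has C8-C5 at 1.55 Å at the reactant end of the path and C4-C1 at 1.55 Å. On the C8 side of the bridge, the optimised saddle structure has C8-C5 at 2.08 Å at the transition state. The forecast of 2.20 Å for C8-C5 was 0.12 Å too long, which counts as a hit. On the C4 side, the same structure has C4-C1 at 2.24 Å. The forecast of 2.20 Å for C4-C1 was 0.04 Å too short, which counts as a hit.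

The height of the climb to that structure is the next question. Barriers are counted from the reactant at its lowest located minimum; unless something else is named they are given in electronic energy, in the gas phase, at ωB97M-V/def2-TZVP//B3LYP-D3(BJ)/def2-SVP. Keeping the structures of the saddle point and of the minima on both sides as B3LYP-D3(BJ)/def2-SVP gave them, the barrier in electronic energy above the reactant at its lowest located minimum in the gas phase is 38.4 kcal/mol at B3LYP-D3(BJ)/def2-SVP, 40.3 kcal/mol at B3LYP-D3(BJ)/6-31G(d), 44.4 kcal/mol at ωB97X-D/6-311+G(d,p), 45.0 kcal/mol at ωB97X-D/def2-SVP and 43.5 kcal/mol at ωB97M-V/def2-TZVP. The blind forecast of 34.0 kcal/mol for the barrier in electronic energy above the reactant at its lowest located minimum at ωB97M-V/def2-TZVP//B3LYP-D3(BJ)/def2-SVP in the gas phase was 9.5 kcal/mol too low.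

The two ends of the step can then be set against each other, and for them the calculation has an 18.1 kcal/mol reaction energy in electronic energy between the separate, relaxed molecules of the two sides at ωB97M-V/def2-TZVP//B3LYP-D3(BJ)/def2-SVP in the gas phase. A continuum around the molecule is a further question, taken here with four treatments. Going from the gas phase to a conductor-like polarizable continuum model of toluene at B3LYP-D3(BJ)/def2-SVP, in electronic energy, moves the barrier, counted from the reactant at its lowest located minimum, by 0.4 kcal/mol, which counts as about the same. Going from the gas phase to a conductor-like polarizable continuum model of acetonitrile at B3LYP-D3(BJ)/def2-SVP, in electronic energy, moves the barrier, counted from the reactant at its lowest located minimum, by 0.8 kcal/mol, which counts as about the same. Going from the gas phase to the SMD (solvation model based on density) continuum model of toluene at B3LYP-D3(BJ)/def2-SVP, in electronic energy, raises the barrier, counted from the reactant at its lowest located minimum, by 2.1 kcal/mol. Going from the gas phase to the SMD (solvation model based on density) continuum model of acetonitrile at B3LYP-D3(BJ)/def2-SVP, in electronic energy, raises the barrier, counted from the reactant at its lowest located minimum, by 2.0 kcal/mol.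

There remains the electronic state of the saddle structure itself. By bond order is meant the Wiberg bond order in the IAO basis, by charge the IAO charge, at B3LYP-D3(BJ)/def2-SVP. The two breaking bonds stand at a bond order of 0.42 for C8-C5 at the transition state and a bond order of 0.35 for C4-C1. Inside the ring that becomes the furan, the calculation has a bond order of 1.23 for C8-C2, a bond order of 1.32 for C3-C4 and a bond order of 1.41 for C2-C3. The departing two-carbon unit shows a bond order of 2.49 for C1-C5.

The charges can be read atom by atom along the path. The bridgehead C8 carries 0.09 e on C8 at the reactant end of the path and then 0.08 e on C8 at the transition state. Its partner C4 carries 0.08 e on C4 at the reactant end of the path and then 0.04 e on C4 at the transition state. In the departing unit, the calculation assigns -0.16 e on C1 at the reactant end of the path and then -0.21 e on C1 at the transition state. Its other carbon has -0.15 e on C5 at the reactant end of the path and then -0.21 e on C5 at the transition state.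

How far along the path does the saddle structure stand? C8-C5 has made 57% of its change in bond order, and C4-C1 has made 64% of its change in bond order. On average the two breaking bonds stand at 60% of their change in bond order. Across the two breaking bonds the calculation has a synchronicity of 0.94 at the transition state. The path runs in one stage. The blind forecast that the transition state would be central does not hold: this is a late transition state.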